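In `C[C:9]([CH3:6])=[CH:7][N-:4][N+:10]#[C:2]c1cccc(F)c1>>C[C:9](=[CH2:6])/[CH:7]=[N:4]\[N:10]=[CH:2]\c1cccc(F)c1` the bond H6-C6 has to break and the bond H6-C2 has to form. The step drawn here, read from left to right, is a [1,6] shift of hydrogen from a methyl group, cis to the dipole on the far carbon of the vinyl group, to the nitrile carbon of an N-vinyl nitrile imine, giving an azine. This shift is one of two rival steps of this nitrile imine, and this calculation does not show it to beat the other, ring closure to a 4H-pyrazole.

What else changes in the drawing? H6 sits on C6, a methyl carbon attached to C9. C9 carries a second methyl group and is double-bonded to C7. C7 is joined to N4, which bears the formal negative charge, and N4 is joined to N10, which bears the formal positive charge. N10 is triple-bonded to C2, the carbon that holds the fluorophenyl ring. On the way to the product, C6-C9 rises to a double bond, C9-C7 drops to a single bond and C7-N4 rises to a double bond, while N10-C2 goes from a triple bond to a double bond.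

Which of the two bonds to H6 is the shorter at the saddle point? H6-C6 at the transition state, 1.34 Å, is shorter than H6-C2, 1.38 Å. For comparison, the two minima have H6-C6 at 1.11 Å at the reactant end of the path and H6-C2 at 1.10 Å at the product end of the path.

How does the hydrogen move there? The structure has a single imaginary frequency of 1285i cm-1, and of the stretching of the two forming and breaking bonds in the imaginary mode, H6-C2 makes up 49%.

How far has each bond come? For this question, the bond orders are of Wiberg's kind, in the IAO basis and the charges are IAO charges, at B3LYP-D3(BJ)/def2-SVP. The calculation finds an H6-C6 bond order of 0.50 at the transition state and an H6-C2 bond order of 0.43. H6-C6 stands at 48% of its change in bond order, and H6-C2 stands at 46% of its change in bond order. At the transition state, H6-C6 and H6-C2 are about equally far along.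

And the chain between C6 and C2? The same structure has a C6-C9 bond order of 1.27 at the transition state and a C7-N4 bond order of 1.32. Alongside these stand a C9-C7 bond order of 1.49 and an N10-C2 bond order of 1.89.

What charge does H6 carry as it moves? It has 0.13 e on H6 at the reactant end of the path and 0.12 e on H6 at the transition state.

Where between reactant and product does the saddle point lie? The transition state is central, and along the path the bonds change in one stage.

How high is the climb, and where does the step end? Energies are given in electronic energy at M06-2X/def2-TZVP//B3LYP-D3(BJ)/def2-SVP in the gas phase and a barrier is counted from the minimum at the reactant end of the path, unless something else is named. The calculation gives a barrier that comes to 25.3 kcal/mol in electronic energy above the minimum at the reactant end of the path at M06-2X/def2-TZVP//B3LYP-D3(BJ)/def2-SVP in the gas phase. The step closes with a -26.1 kcal/mol reaction energy in electronic energy between the minima at the two ends of the path at M06-2X/def2-TZVP//B3LYP-D3(BJ)/def2-SVP in the gas phase.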